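In `C[C:1]#[CH:6].CCC[S:3][OH:8]>>CCC[S@:3]([C:1](C)=[CH2:6])=[O:8]`, a methyl group sits on C1 of the alkyne `[CH:6]#[C:1]C` and a hydrogen on its terminal carbon C6, while a propyl chain sits on S3 of the sulfenic acid `CCC[S:3][OH:8]`, whose O8 carries H8. The step drawn here, read from left to right, is a syn addition of a sulfenic acid to an alkyne over five centres, giving the vinyl sulfoxide. Two bonds form and one breaks. C1-S3 forms between the inner alkyne carbon and the sulfur. O8-H8 breaks, and H8 passes to C6, where C6-H8 forms. C6-C1, a triple bond in the alkyne, is a double bond in the product `[CH2:6]=[C:1](C)[S@:3](=[O:8])CCC`. In that product, C1 bears the methyl group and S3, and C6 is a terminal methylene carbon with two hydrogens, the former H8 among them. S3 bears the propyl chain and C1, and it is drawn with a double bond to O8. The level is B3LYP-D3(BJ)/def2-SVP throughout, and the kind of energy is electronic; the structures are the gas-phase ones throughout, and a solvent model is laid on them in single-point calculations; a barrier is counted from the separated molecules. For this step the calculation gives a barrier of 8.4 kcal/mol in the gas phase and of 10.0 kcal/mol in a conductor-like polarizable continuum model of toluene, a shift of +1.6 kcal/mol with the change of medium. With 338 steps of this class counted, the median of the shifts is +1.8 kcal/mol, and +1.4 kcal/mol to +2.1 kcal/mol is the span of eight in ten; this step belongs to those counted and lies within that span. Turning to a further step of this class, the barrier in the conductor-like model of toluene is estimated as the one in the gas phase plus 1.8 kcal/mol; the margin on that is 0.4 kcal/mol, the farthest that the span runs from its median; what the margin covers is the shift's spread among the counted steps, not a model's error. This step's barrier by the rule is 8.4 kcal/mol plus 1.8 kcal/mol, which is 10.2 kcal/mol; the barrier computed in the conductor-like model of toluene is 10.0 kcal/mol, and that leaves 0.2 kcal/mol, inside the margin; without the 1.8 kcal/mol of the rule the gap is 1.6 kcal/mol.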